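How high is the barrier of this step, when one saddle point seems to carry several numbers?

Start with the drawing: `C/[N+:6]([CH2-:7])=[CH:2]\[C:1](C)=O.Br[C:8]#[CH:4]>>C[N:6]1[CH2:7][C:8](Br)=[CH:4][C@@H:2]1[C:1](C)=O`. N6 carries a methyl group and stands between the two ends of the ylide, the methylene end C7 and C2, which bears the acetyl group. In the other partner, C8 carries the bromine and C4 carries a hydrogen. The new bonds are C2-C4 and C7-C8. The product as drawn holds a five-membered ring with one nitrogen in it.

As drawn, from left to right, this step is a 1,3-dipolar cycloaddition of an azomethine ylide to an alkyne.

The forecaster reasoned that the acetyl group on C2 would spread the negative charge of the ylide. It thought this would make the ylide less nucleophilic. The forecaster judged bromoacetylene to be a weakly activated partner. From these points a barrier was expected somewhat above that of an unstabilised ylide. The forecaster argued that two carbon-carbon bonds would be gained for the pi bonds given up. It also expected the charge separation of the ylide to be quenched, with a great deal of energy released.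

Now a convention for the count: energies are given in electronic energy at ωB97M-V/def2-TZVP//B3LYP-D3(BJ)/def2-SVP in the gas phase and a barrier is counted from the separated molecules, unless something else is named. The calculation arrives at a barrier of 3.5 kcal/mol at ωB97M-V/def2-TZVP//B3LYP-D3(BJ)/def2-SVP in the gas phase, in electronic energy, above the separated molecules. The blind forecast of 12.0 kcal/mol for the barrier in electronic energy above the separated molecules at ωB97M-V/def2-TZVP//B3LYP-D3(BJ)/def2-SVP in the gas phase lies 8.5 kcal/mol over the calculated value.

Next, walk through the kinds of energy. Zero-point energy brings a barrier of 4.2 kcal/mol at ωB97M-V/def2-TZVP//B3LYP-D3(BJ)/def2-SVP in the gas phase, in electronic energy with zero-point energy, above the separated molecules. Enthalpy brings a barrier of 3.9 kcal/mol at ωB97M-V/def2-TZVP//B3LYP-D3(BJ)/def2-SVP in the gas phase, in enthalpy, above the separated molecules. Free energy brings a barrier of 14.6 kcal/mol at ωB97M-V/def2-TZVP//B3LYP-D3(BJ)/def2-SVP in the gas phase, in free energy (harmonic, 1 atm), above the separated molecules.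

Grimme's treatment of low modes places each vibration's entropy between that of a harmonic oscillator and that of a free rotor, closer to the rotor the softer the vibration, while zero-point energy and enthalpy stay harmonic. That treatment yields a barrier of 15.3 kcal/mol at ωB97M-V/def2-TZVP//B3LYP-D3(BJ)/def2-SVP in the gas phase, in free energy (low modes after Grimme, 1 atm), above the separated molecules. A change of standard state then yields a barrier of 13.4 kcal/mol at ωB97M-V/def2-TZVP//B3LYP-D3(BJ)/def2-SVP in the gas phase, in free energy (low modes after Grimme, 1 M), above the separated molecules. With harmonic modes, that standard state yields a barrier of 12.7 kcal/mol at ωB97M-V/def2-TZVP//B3LYP-D3(BJ)/def2-SVP in the gas phase, in free energy (harmonic, 1 M), above the separated molecules.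

So far every count began at the separated molecules. The two partners also form a complex, and the count can begin there. From that minimum the calculation shows a barrier of 9.2 kcal/mol at ωB97M-V/def2-TZVP//B3LYP-D3(BJ)/def2-SVP in the gas phase, in electronic energy, above the complex of the two partners. The free-energy count from the same minimum stands at a barrier of 10.5 kcal/mol at ωB97M-V/def2-TZVP//B3LYP-D3(BJ)/def2-SVP in the gas phase, in free energy (low modes after Grimme, 1 M), above the complex of the two partners.

How far apart do the two zeros lie? Counted from the complex of the two partners the barrier in electronic energy at B3LYP-D3(BJ)/def2-SVP in the gas phase is 7.9 kcal/mol higher than counted from the separated molecules. One caution: in a basis of this size each partner borrows the other's basis functions once the two are close, which lowers the complex and the transition state by a few kcal/mol against the separated molecules (basis-set superposition).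

Last, where does the step lead? The step shows a reaction energy of -82.0 kcal/mol at ωB97M-V/def2-TZVP//B3LYP-D3(BJ)/def2-SVP in the gas phase, in electronic energy, between the separate, relaxed molecules of the two sides. The blind forecast of -58.0 kcal/mol for the reaction energy in electronic energy between the separate, relaxed molecules of the two sides at ωB97M-V/def2-TZVP//B3LYP-D3(BJ)/def2-SVP in the gas phase lies 24.0 kcal/mol over the calculated value. The path shows a reaction energy of -68.6 kcal/mol at ωB97M-V/def2-TZVP//B3LYP-D3(BJ)/def2-SVP in the gas phase, in electronic energy, between the minima at the two ends of the path. The geometry level shows a reaction energy of -61.2 kcal/mol at B3LYP-D3(BJ)/def2-SVP in the gas phase, in electronic energy, between the minima at the two ends of the path.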